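`C[N-:5][N+:9]#[C:7]C(F)(F)F.CCC[C:1]#[C:6]C`

Two bonds have to be made, C7-C6 and N5-C1, and none has to be broken outright, in the reaction `C[N-:5][N+:9]#[C:7]C(F)(F)F.CCC[C:1]#[C:6]C>>CCC[c:1]1[n:5](C)[n:9][c:7](C(F)(F)F)[c:6]1C`. The step drawn here, read from left to right, is a 1,3-dipolar cycloaddition of a nitrile imine to an alkyne. Take nothing on trust and read the drawing atom by atom. In `C[N-:5][N+:9]#[C:7]C(F)(F)F`, N5 carries the methyl group and the formal negative charge, N9 carries the formal positive charge, and C7 carries the trifluoromethyl group. N9 is tied to N5 and, by a triple bond, to C7. So N5 and C7 are the two ends of a chain of three atoms, and these ends are the atoms that must find new partners. In `CCC[C:1]#[C:6]C`, C1 carries the propyl group, C6 carries the methyl group, and C1 and C6 are joined by a triple bond. Check the pairing against the labels: N5 goes to C1, so the methylated nitrogen ends up beside the propyl-bearing carbon, and C7 goes to C6, so the carbon with the trifluoromethyl group ends up beside the carbon with the methyl group. In `CCC[c:1]1[n:5](C)[n:9][c:7](C(F)(F)F)[c:6]1C`, C1, N5, N9, C7 and C6 make a ring of five atoms. C7-N9 and C6-C1, triple in the reactants, are ring bonds there.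

Energies and distances have to come from the calculation. Unless the sentence names something else, read every energy as electronic energy at B3LYP-D3(BJ)/def2-SVP in the gas phase and every barrier as measured from the complex of the two partners. Bond orders are Wiberg bond orders in the IAO basis.

Where on the path does the transition state lie, then? The transition state is reached at 19% of the stretch of the path in which the bonds change. The path has a single stage. How high is that top? The climb comes out as a 12.6 kcal/mol barrier above the complex of the two partners, in electronic energy at B3LYP-D3(BJ)/def2-SVP in the gas phase. Beside it stands a 14.5 kcal/mol barrier above the complex of the two partners, in electronic energy at ωB97M-V/def2-TZVP//B3LYP-D3(BJ)/def2-SVP in the gas phase.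

How far have C7-C6 and N5-C1 come at that top? The two forming bonds have made 15% of their change in bond order at the transition state, on average: by that measure (under 40% early, over 60% late) it is early; where it lies on the way, in per cent of the stretch, is another measure.

Take the distances next: how far do C7 and C6 stand apart, and N5 and C1? 25% of the way along the stretch of the path in which the bonds change, the electronic energy at B3LYP-D3(BJ)/def2-SVP in the gas phase lies 12.0 kcal/mol above the complex of the two partners; C7-C6 measures 2.25 Å (bond order 0.30), N5-C1 measures 2.42 Å (0.22). And at a point further along, what has become of C7-C6 and N5-C1? 76% of the way along that stretch, the energy lies at -46.3 kcal/mol; C7-C6 measures 1.56 Å (bond order 1.07), N5-C1 measures 1.79 Å (0.89). From the point at 76% of that stretch the energy has 60.8 kcal/mol yet to fall to the minimum at the product end of the path. The calculation gives a -107.1 kcal/mol reaction energy between the minima at the two ends of the path, in electronic energy at B3LYP-D3(BJ)/def2-SVP in the gas phase.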